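`c1ccc2c(c1)n[c:7](C)[c:3](c2-c1ccccc1)[C:5](=[O:6])[NH:2][c:4]1ccccc1Cl`

The part that moves is C5-N2, the bond from the carbonyl carbon to the nitrogen that carries H2 and a chlorophenyl ring, and your question was what it costs to turn that bond over. The molecule is a quinoline with a methyl group on C7, a phenyl group on the ring carbon beside C3, and the amide on C3.

`c1ccc2c(c1)n[c:7](C)[c:3](c2-c1ccccc1)[C:5](=[O:6])[NH:2][c:4]1ccccc1Cl`

What happens here is a rotation around the carbon-nitrogen bond of an N-aryl amide. The side of O6 is held by H2 in the form it leaves and by C4 in the form it reaches. Behind both energies and geometries stands a neural network potential, OrbMol v2.

A forecaster saw only the drawing and the motion. The forecaster judged the start to be the less favoured arrangement of a secondary amide, with the chlorophenyl ring pointing back at a quinoline held nearly perpendicular to the carbonyl plane by the methyl and phenyl groups flanking C3, which forced the ring to twist and give up some conjugation with nitrogen. In the end form the forecaster pictured the anilide lying nearly flat, with an aryl hydrogen beside O6 and the chlorine turned toward H2, and took that relief and those contacts to make it clearly lower. For the barrier, the forecaster began from the cost of twisting an ordinary amide in the gas phase and reduced it, reasoning that nitrogen shares its lone pair partly with the aryl ring and weakens the double-bond character of C5-N2. The electron-poor, twisted quinoline offered little competing conjugation with the carbonyl, which the forecaster let offset this a little. Subtracting the energy gap between the two forms, since the start already lay above the end, gave the climb from the start. At the saddle point the forecaster had the nitrogen lone pair out of conjugation with the carbonyl, and C5-N2 stretched almost to a single bond.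

The potential approximates ωB97M-V in def2-TZVPD. Follow the geometry first. The dihedral angle O6-C5-N2-H2 moves from about -10° in the form it leaves to 66° at the transition state and to about 180° in the form it reaches. The dihedral angle O6-C5-N2-C4 reads -68° at the transition state, against about -165° in the form it leaves and about -15° in the form it reaches. At the saddle point H2 and C4 straddle the carbonyl plane and lean toward O6. At the transition state C5-N2 is 1.44 Å; it is 1.37 Å in the form it leaves and 1.37 Å in the form it reaches. On the axis at the saddle point the forecaster offered 1.43 Å, which is 0.01 Å too short. The angle sum at N2 reads about 345° in the transition structure, against 356° in the form it leaves and 359° in the form it reaches. At the saddle point C5-O6 is 1.20 Å; it is 1.22 Å in the form it leaves and 1.21 Å in the form it reaches. C5-C3 keeps the value 1.50 Å from start to end. C3-C5 turns as well on the way. The departure from flat about C3-C5 passes from about 65° through about 70° in the transition structure to about 65°. N2-C4 turns as well on the way.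

Now for your answer. Gas-phase electronic energy is meant, counted from the starting form. The turn costs a barrier of 15.6 kcal/mol. The path started from one initial conformer. On the barrier the forecaster named 12.0 kcal/mol, which is 3.6 kcal/mol too low. The second minimum sits 3.6 kcal/mol below the first. For the end minus the start the forecast was -5.0 kcal/mol, 1.4 kcal/mol too low. From there the molecule faces a return barrier of 19.2 kcal/mol. Only one of the two ways over the top was followed.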